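Drawn in full, `[H]/N=[C:8](/C)[CH:1](N)[C:5](C)=[O:11]>>[H]/N=[C:8](/C)[O:11]/[C:5](C)=[CH:1]/N` is the first reaction and `C/[C:6](C(N)=O)=[N:4]/[CH:10]=O>>C[CH:6](C(N)=O)[N:4]=[C:10]=O` is the second reaction. How far apart do the barrier of the shift of an imine carbon from carbon to oxygen in the amino ketone and the barrier of the hydrogen shift from a formyl carbon to an imine carbon in the formyl imine lie, in electronic energy and in free energy?

The reactant of the first reaction is a ketone. Its carbonyl carbon C5 carries a methyl group and the doubly bonded oxygen O11, and its third neighbour is C1. The atom C1 bears an amino group, one hydrogen and the carbon C8. C8 is the carbon of an imine: it holds a methyl group and a doubly bonded nitrogen, and that nitrogen carries a hydrogen of its own. The hydrogens of this molecule sit on the two methyl groups, on the amino nitrogen, on the imine nitrogen and on C1. The atoms C8, C1, C5 and O11 lie in a row of four, with C8 and O11 at its two ends. The change joins these two ends. C8-O11 forms and C8-C1 breaks, and the imine carbon moves from C1 to O11. C5-C1 rises to a double bond, and C5-O11 drops to a single bond. At the transition state the reacting atoms C8, C1, C5 and O11 form a ring of four atoms. In the product, O11 links the two carbons C8 and C5. C5 keeps its methyl group, and C1 keeps its amino group and its hydrogen. Every hydrogen stays on the atom that carried it at the start. The ketone group is gone, and in its place stand an oxygen bridge between two carbons and a carbon-carbon double bond with oxygen on one end and an amino group on the other.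

The reactant of the second reaction is built around another imine carbon, C6. C6 carries a methyl group and a primary amide group, and a double bond ties it to N4. N4 in turn bears C10, the carbon of a formyl group, and C10 holds the hydrogen H10 beside its doubly bonded oxygen. The hydrogens of this molecule sit on the methyl group, on the amide nitrogen and on C10. The hydrogen H10 moves from C10 to C6. C6-H10 forms and C10-H10 breaks. C10-N4 rises to a double bond, and C6-N4 drops to a single bond. At the transition state the reacting atoms C6, N4, C10 and H10 form a ring of four atoms. The methyl group and the amide group stay on C6 throughout. In the product, C6 is a saturated carbon holding the methyl group, the amide group, the former H10 and N4, and N4 belongs to an isocyanate group, double-bonded to C10, which is double-bonded to its oxygen. The imine and the formyl group are gone.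

Read side by side, each reactant has a carbon-nitrogen double bond and a carbon-oxygen double bond, and in each reaction one bond forms and one breaks. What travels is a carbon with its methyl group and its imine nitrogen in the first reaction, and a lone hydrogen in the second reaction. The first reaction gives up its one carbonyl group, while the second reaction keeps both of its carbon-oxygen double bonds. Seen from the changing bonds, in the second reaction a hydrogen is among the atoms whose bonds form or break, in the first reaction none is; both start from one molecule and end as one; the two are paired because their electronic barriers lie within 5.0 kcal/mol, their heavy atoms within three, they share no molecule and are not of one class.

All barriers here stand at ωB97M-V/def2-TZVP on geometries from B3LYP-D3(BJ)/def2-SVP in the gas phase; each barrier is counted from the minimum at the reactant end of the path. Temperature 298.15 K; zero-point and thermal terms from a frequency calculation at B3LYP-D3(BJ)/def2-SVP. The first reaction's barrier in kcal/mol: electronic energy 63.6; with zero-point energy 61.0; enthalpy 61.1; free energy (harmonic, 1 atm) 61.7; free energy (low modes after Grimme, 1 M) 61.1. From electronic energy to free energy, the second reaction's barrier in kcal/mol reads 64.4 (electronic energy), 60.6 (zero-point energy added), 60.4 (enthalpy), 60.9 (free energy, harmonic, 1 atm), 60.8 (free energy, low modes after Grimme, 1 M). Moving the standard state from 1 atm to 1 M leaves both free-energy barriers as they are: in each reaction one species goes in and one saddle point comes out. Apart from the standard state, the last step moves the first reaction's barrier by -0.6 and the second's by -0.1 kcal/mol: the low modes' treatment after Grimme.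

The two barriers lie within 1.0 kcal/mol of each other at both ends of the series, in electronic energy and in free energy (low modes after Grimme, 1 M). Zero-point energy changes the first reaction's barrier less the second's by +1.2, the step to enthalpy by +0.3, the step to free energy by +0.1 and the last step by -0.5 kcal/mol: +1.1 kcal/mol in all, from -0.8 kcal/mol in electronic energy to +0.3 kcal/mol in free energy (low modes after Grimme, 1 M); a plus raises the first reaction's barrier against the second's. No other step moves the gap as far as zero-point energy does; in 74 of every 100 pairs of this kind (a hydrogen at the changing bonds in one reaction alone; both from one molecule to one) chosen as this one is, computed alike, in which one step leads at all, the same step leads. Zero-point energy shifts the second reaction's barrier by -3.8 and the first reaction's by -2.6 kcal/mol; the lower of the two steps is the second reaction's. C10-H10, the bond that breaks in the second reaction, sits in the formyl group on N4. As drawn, the first reaction starts with ten bonds to hydrogen, the second with six. Above 2,500 cm-1 the first reaction has ten modes in the reactant and ten at the saddle point, the second six and five; in both the first count equals the number of bonds to hydrogen atoms; C10-H10, the one bond to hydrogen that breaks in the second reaction, stands beside one such mode that is missing at its saddle point; the first reaction has no bond to hydrogen that breaks and keeps every such mode. The modes above 2,500 cm-1 move the first reaction's barrier by +0.6 and the second's by -4.1 kcal/mol: the second reaction's part is the lower; all other modes together move the first's by -3.2 and the second's by +0.3 kcal/mol. In this pair, as in 79 of 100 of its kind, the lower zero-point step is that of the reaction with a hydrogen among the atoms whose bonds form or break; here every pair of the kind is counted, whichever step leads, and only the two zero-point steps are compared. In the second reaction one stretch of a bond to hydrogen, a mode above 2,500 cm-1, is there in the reactant and not at the saddle point: that of the bond that breaks; its zero-point energy comes off the barrier; the modes above 2,500 cm-1 put 4.7 kcal/mol between the two zero-point steps, and all other modes together close 3.5 kcal/mol of that gap again.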